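The groups next to the reacting atoms can be read straight off `CO[CH2:9][CH2:6][CH:2]=O>>CO[CH:9]=[CH2:6].O=[CH2:2]`: a methoxy group sits on C9 at one end of a chain of three carbons, and the aldehyde oxygen sits on C2 at the other end. What changes in this step is this: a carbon-hydrogen bond forms, a carbon-carbon bond breaks, a carbon-hydrogen bond breaks and a carbon-carbon single bond becomes a double bond; the class of this step holds steps that start from one molecule, taken from two public data sets and computed anew, that share one pattern of such changes with it. The sorting looks at the changing bonds and at which of them share an atom, at nothing beyond in the molecule; the members hold up to 10 non-hydrogen atoms. Between the two ends stands C6, a methylene carbon bonded to both. C9 carries two hydrogens, H9 being one of them, and C2 carries one hydrogen beside its oxygen. The reactant is an aldehyde and an ether in one open-chain molecule. C9-H9 breaks and C2-H9 forms, which takes H9 from one end of the chain across to the other. C6-C2 breaks in the same step, and the chain splits into two molecules. At the saddle point the reacting atoms C2, H9, C9 and C6 form a ring of four atoms. One product is formaldehyde, with H9 as the second hydrogen on C2. In the other, methyl vinyl ether, C9-C6 rises to a double bond; C9 bears the methoxy group and one hydrogen, and C6 is a methylene end. The geometries come from B3LYP-D3(BJ)/def2-SVP; the barriers, electronic energies in the gas phase, count from the minimum at the reactant end of the path. This step's barrier reads 69.5 kcal/mol at B3LYP-D3(BJ)/def2-SVP and 71.7 kcal/mol at ωB97M-V/def2-TZVP, a move by +2.2 kcal/mol. Of its class 309 steps are computed alike: for them that move has a median of +2.7 kcal/mol, and eight of ten lie between +0.1 kcal/mol and +5.4 kcal/mol: this step lies inside that span. The barrier at ωB97M-V/def2-TZVP of a next step computed alike is estimated by its barrier at B3LYP-D3(BJ)/def2-SVP with the class's median added, give or take 2.7 kcal/mol: in the class itself that held for eight of ten or more of the steps. With nothing added this step's barriers at B3LYP-D3(BJ)/def2-SVP and at ωB97M-V/def2-TZVP lie 2.2 kcal/mol apart; the sum with the median, 72.2 kcal/mol, is 0.5 kcal/mol off, within the allowance. This step belongs to the 309 steps counted.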